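What exactly changes in this step, atom by atom?

Take it slowly, and look first at what sits on the reacting atoms in the drawing: `C=[C:8]1[O:7][C:6](=O)[C@@:5]1(C)c1ccncc1>>C=[C:8]=[C:5](C)c1ccncc1.O=[C:6]=[O:7]`

The step drawn here, read from left to right, is a loss of carbon dioxide from a 4-alkylidene beta-lactone to an allene.

On the left stands a single molecule, built on a four-membered ring of three carbons and one oxygen. C5 carries a methyl group and a pyridine ring, joined through the ring carbon opposite its nitrogen, and C5 is the stereocentre of the drawing. C6 carries a carbonyl oxygen and is bonded to C5 and to the ring oxygen O7. C8 is bonded to O7 and to C5, and it carries a double bond to a methylene end. On the right stand two molecules. One is the allene, a chain of three carbons joined by two double bonds: the methylene carbon, then C8, then C5. The other is carbon dioxide, made up of C6, O7 and the carbonyl oxygen. Two bonds break, C5-C6 and O7-C8, and the ring is gone on the product side. No pair of atoms that stood apart on the left is bonded on the right. C5-C8, a single bond in the ring, rises to a double bond in the allene. C6-O7 rises to a double bond in carbon dioxide.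

A reaction energy is the difference between the separate, relaxed molecules of the two sides; electronic energies in the gas phase are used throughout; both levels are run on one set of geometries, from B3LYP-D3(BJ)/def2-SVP. The reaction energy of this step is -3.1 kcal/mol at B3LYP-D3(BJ)/def2-SVP, -9.3 kcal/mol at B3LYP-D3(BJ)/def2-TZVP: the reaction energy shifts by -6.2 kcal/mol. Within the class, over 60 counted steps, the shift has its median at -6.2 kcal/mol; -7.3 kcal/mol to -5.8 kcal/mol holds eight of ten; this step, one of those counted, lies inside that span. For a further step in this class, the estimate of the reaction energy at B3LYP-D3(BJ)/def2-TZVP is the value at B3LYP-D3(BJ)/def2-SVP less 6.2 kcal/mol, give or take 1.1 kcal/mol, that span's farthest reach from its median; the margin is on the shift between the two levels alone, not on how accurate either level is. On this step -3.1 kcal/mol less 6.2 kcal/mol gives -9.3 kcal/mol, which is the value computed at B3LYP-D3(BJ)/def2-TZVP to the tenth.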